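Notes to self on the carbon dioxide loss from `CC(=O)N(C)[C:3]1=[CH:4][CH2:9][O:5][C:1](=O)[CH2:2]1`. What the drawing shows: a six-membered lactone ring. C3 carries the nitrogen of an N-methylacetamide group and is double-bonded to C4. C4 is joined to the methylene C9, and C9 hangs on the ring oxygen O5. O5 is bonded to the carbonyl carbon C1, and C1 is bonded to the methylene C2, which closes the ring back to C3. So the amide nitrogen sits directly on one reacting atom, and the lactone carbonyl oxygen sits on another, C1.

The whole step is `CC(=O)N(C)[C:3]1=[CH:4][CH2:9][O:5][C:1](=O)[CH2:2]1>>CC(=O)N(C)[C:3]([CH:4]=[CH2:9])=[CH2:2].O=[C:1]=[O:5]`. Two ring bonds go: C2-C1 breaks and C9-O5 breaks. That frees C1 and O5 as `O=[C:1]=[O:5]`, in which O5-C1 rises to a double bond. In the carbon piece left over, C2-C3 rises to a double bond, C4-C9 rises to a double bond, and C3-C4 drops to a single bond. The product is the open-chain diene `[CH2:9]=[CH:4][C:3](=[CH2:2])N(C)C(C)=O`, still with the amide nitrogen on C3.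

The saddle point and the minima on both sides were optimised once, at B3LYP-D3(BJ)/def2-SVP, and every other level is a single point on those structures. Questions for these notes: how high is the barrier at the level that gave the structures? By how much does the number differ at each of the other four levels, and in which direction? Convention for everything below: the level is B3LYP-D3(BJ)/def2-SVP in the gas phase and the energies are given in electronic energy, unless something else is named; a barrier is counted from the reactant at its lowest located minimum.

Shifts before absolute values, going functional by functional and, within one functional, basis set by basis set. Starting with the single point that keeps the basis set of the optimisation: set against B3LYP-D3(BJ)/def2-SVP, PBE0-D3(BJ)/def2-SVP//B3LYP-D3(BJ)/def2-SVP raises the barrier, counted from the reactant at its lowest located minimum, by 5.0 kcal/mol, both in electronic energy in the gas phase. Then come two single points that share a functional; for the one taken up now, set against B3LYP-D3(BJ)/def2-SVP, M06-2X/6-31G(d)//B3LYP-D3(BJ)/def2-SVP raises the barrier, counted from the reactant at its lowest located minimum, by 9.1 kcal/mol, both in electronic energy in the gas phase. With the other basis set, set against B3LYP-D3(BJ)/def2-SVP, M06-2X/6-311+G(d,p)//B3LYP-D3(BJ)/def2-SVP raises the barrier, counted from the reactant at its lowest located minimum, by 6.3 kcal/mol, both in electronic energy in the gas phase. And for the remaining level, set against B3LYP-D3(BJ)/def2-SVP, ωB97M-V/def2-TZVP//B3LYP-D3(BJ)/def2-SVP raises the barrier, counted from the reactant at its lowest located minimum, by 5.8 kcal/mol, both in electronic energy in the gas phase.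

Now the barriers themselves, same order. The reference for all four shifts is a barrier in electronic energy above the reactant at its lowest located minimum at B3LYP-D3(BJ)/def2-SVP in the gas phase that comes to 32.9 kcal/mol. The opening single point gives a barrier in electronic energy above the reactant at its lowest located minimum at PBE0-D3(BJ)/def2-SVP//B3LYP-D3(BJ)/def2-SVP in the gas phase that comes to 37.9 kcal/mol. Next comes a barrier in electronic energy above the reactant at its lowest located minimum at M06-2X/6-31G(d)//B3LYP-D3(BJ)/def2-SVP in the gas phase that comes to 42.0 kcal/mol. Beside it goes a barrier in electronic energy above the reactant at its lowest located minimum at M06-2X/6-311+G(d,p)//B3LYP-D3(BJ)/def2-SVP in the gas phase that comes to 39.2 kcal/mol. The list of barriers closes with a barrier in electronic energy above the reactant at its lowest located minimum at ωB97M-V/def2-TZVP//B3LYP-D3(BJ)/def2-SVP in the gas phase that comes to 38.6 kcal/mol.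

Where does the product side lie against the lactone? The optimisation level itself yields a 1.4 kcal/mol reaction energy in electronic energy between the separate, relaxed molecules of the two sides at B3LYP-D3(BJ)/def2-SVP in the gas phase. For the next level in the order the calculation finds an 8.5 kcal/mol reaction energy in electronic energy between the separate, relaxed molecules of the two sides at PBE0-D3(BJ)/def2-SVP//B3LYP-D3(BJ)/def2-SVP in the gas phase. The pair that shares a functional has a 7.4 kcal/mol reaction energy in electronic energy between the separate, relaxed molecules of the two sides at M06-2X/6-31G(d)//B3LYP-D3(BJ)/def2-SVP in the gas phase and a 1.5 kcal/mol reaction energy in electronic energy between the separate, relaxed molecules of the two sides at M06-2X/6-311+G(d,p)//B3LYP-D3(BJ)/def2-SVP in the gas phase. The remaining entry is a 1.0 kcal/mol reaction energy in electronic energy between the separate, relaxed molecules of the two sides at ωB97M-V/def2-TZVP//B3LYP-D3(BJ)/def2-SVP in the gas phase.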